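`O=c1o[c:4](C(F)(F)F)[cH:6][cH:2][cH:8]1.FC(F)(F)[C:9]#[CH:3]>>O=C1O[C@@:4]2(C(F)(F)F)[CH:6]=[CH:2][C@@H:8]1[CH:3]=[C:9]2C(F)(F)F`

`O=c1o[c:4](C(F)(F)F)[cH:6][cH:2][cH:8]1.OC[C:9]#[CH:3]>>O=C1O[C@@:4]2(C(F)(F)F)[CH:6]=[CH:2][C@@H:8]1[CH:3]=[C:9]2CO`

The pair shown is made of two reactions of a single class: each time, from left to right as drawn, a Diels-Alder reaction of a 2-pyrone with an alkyne.

One group separates the two reactions: on C9 of the alkyne, the trifluoromethyl member carries a trifluoromethyl group and the hydroxymethyl member a hydroxymethyl group. On the left-hand side of each reaction stand two separate molecules. One is the pyrone, identical in both members: a six-membered ring of the ring oxygen, the carbonyl carbon and four further carbons, with a trifluoromethyl group of its own on C4. The other is the terminal alkyne, whose C3-C9 triple bond joins C3, which bears a hydrogen, to C9, which bears the varied group. On the right-hand side of each reaction stands one molecule. It has two bonds that the left-hand side lacks: C8-C3 and C4-C9. No bond breaks as drawn. C2-C6 rises to a double bond, C8-C2 and C6-C4 each drop to a single bond, and C3-C9 is a double bond on the right-hand side. The product is bridged: a six-membered carbocycle spanned by a bridge of the ring oxygen and the carbonyl carbon. The varied group stands directly on an atom whose bonds change, C9, on both sides. On the left-hand side that atom belongs to the triple bond; on the right-hand side it belongs to the C3-C9 double bond and also holds the new bond to C4, so the group stands next to C3 and C4.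

The four reaction energies are electronic energies, computed for the gas phase; which member has the lower, that is the more negative, reaction energy is said only for differences above 1.0 kcal/mol; both reaction energies are defined alike: the difference between the separate, relaxed molecules of the two sides, with the left-hand side subtracted; the same structures, those optimised at B3LYP-D3(BJ)/def2-SVP, are used at both levels.

For the reaction energy at B3LYP-D3(BJ)/def2-SVP the calculation returns -41.6 kcal/mol for the trifluoromethyl member and -40.7 kcal/mol for the hydroxymethyl member: a difference of 0.9 kcal/mol, too close to call.

Taken at ωB97M-V/def2-TZVP, the reaction energy is -43.3 kcal/mol in the trifluoromethyl member's case and -42.2 kcal/mol in the hydroxymethyl member's, so that the trifluoromethyl member lies 1.1 kcal/mol lower.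

Run the hydroxymethyl member's reaction forwards and the trifluoromethyl member's backwards, on paper: the energy of that exchange is the hydroxymethyl member's reaction energy less the trifluoromethyl member's.

Between B3LYP-D3(BJ)/def2-SVP and ωB97M-V/def2-TZVP the shifts in reaction energy are -1.7 kcal/mol for the trifluoromethyl member, -1.5 kcal/mol for the hydroxymethyl member; with its sign, the difference is +0.9 kcal/mol before and +1.1 kcal/mol after the change, 0.2 kcal/mol apart.

The count for this class covers 550 pairs built from 320 reactions: by size, reaction energies shift by 2.0 kcal/mol in the median and differences change by 0.4 kcal/mol; eight in ten differences change by no more than 0.9 kcal/mol; for the 430 pairs that can be ranked at B3LYP-D3(BJ)/def2-SVP, the ranking at ωB97M-V/def2-TZVP is the same in 405, reversed in none and too close to call in 25; this pair is one of the pairs counted for the class.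

For a pair of the class that was not counted, the difference at B3LYP-D3(BJ)/def2-SVP is kept as the estimate at ωB97M-V/def2-TZVP, with 0.9 kcal/mol either way covering eight cases out of ten; in 405 of the 430 ranked pairs the lower member stays the same; a difference changes by 0.4 kcal/mol in the median, a reaction energy on its own shifts by 2.0 kcal/mol: at least twice as much; whether either level is right in itself, these counts do not say.

Held against that rule, this pair's difference changes by 0.2 kcal/mol, within the rule's 0.9 kcal/mol; and a ranking is possible at ωB97M-V/def2-TZVP (the trifluoromethyl member lower) but not at B3LYP-D3(BJ)/def2-SVP.

How often such an estimate holds was counted on some computed cases of the class; for further cases it may hold less often.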